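Of the two ring bonds that this step must make, which has come further at the transition state, and how high does that transition state lie?

The reaction as drawn is `O=[C:4]=[C:5](F)F.CC[C:2]#[C:1][Si](C)(C)C>>CC[C:2]1=[C:1]([Si](C)(C)C)[C:4](=O)[C:5]1(F)F`. As drawn, from left to right, this step is a [2+2] cycloaddition of a ketene with an alkyne to a cyclobutenone. As for the reactants, partner A is `O=[C:4]=[C:5](F)F`, which bears C4 and C5, and partner B is `CC[C:2]#[C:1][Si](C)(C)C`, which bears C1 and C2. C4 carries the carbonyl oxygen and C5 two fluorine atoms; C1 carries the trimethylsilyl group and C2 the ethyl group. Two bonds form, C5-C2 and C4-C1. C5-C4 drops to a single bond, and the triple bond C1-C2 ends as a double bond. The product holds a four-membered ring. Two questions stay open in the drawing: do C5-C2 and C4-C1 close in step, and which partner hands electrons to the other?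

Bond orders are Wiberg bond orders in the IAO basis and charges are IAO charges, at B3LYP-D3(BJ)/def2-SVP. The optimised structure has 2.75 Å for C5-C2 and 1.89 Å for C4-C1 at the transition state. At the transition state, C4-C1 is further along than C5-C2. C4-C1 stands at 38% of its change in bond order at the transition state, while C5-C2 stands at 8% of its change in bond order. The saddle point carries a single imaginary frequency of 184i cm-1, and in that mode C4-C1 makes up 91% of the stretching of the two forming bonds in the imaginary mode. For the step as a whole, on average the two forming bonds stand at 23% of their change in bond order at the transition state, and the transition state is early. The saddle point also holds C5-C4 with a bond order of 1.47 at the transition state and C1-C2 with a bond order of 2.38.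

Next, which partner gives electrons? Partner B has given up 0.29 e of charge at the transition state, and partner A has taken up 0.29 e of charge at the transition state. On the orbital side, the gap from the HOMO of partner B to the LUMO of partner A at B3LYP-D3(BJ)/def2-SVP, 4.2 eV, is smaller than the gap from the HOMO of partner A to the LUMO of partner B at B3LYP-D3(BJ)/def2-SVP, 7.2 eV.

Bending the partners into shape has a price in energy. Unless the sentence names something else, read every energy as electronic energy with zero-point energy at PBE0-D3(BJ)/def2-TZVP on geometries from B3LYP-D3(BJ)/def2-SVP in the gas phase and every barrier as measured from the separated molecules. What does the bending cost each partner? The electronic distortion energy of partner A at B3LYP-D3(BJ)/def2-SVP in the gas phase, 17.5 kcal/mol, is larger than that of partner B, 2.6 kcal/mol. Once bent, the two partners meet with an electronic interaction energy of -23.0 kcal/mol between the two distorted partners at the transition state at B3LYP-D3(BJ)/def2-SVP in the gas phase.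

Now the height of the step: what barrier separates the reactants from the ring? The calculation gives a -2.5 kcal/mol barrier at PBE0-D3(BJ)/def2-TZVP//B3LYP-D3(BJ)/def2-SVP in the gas phase, in electronic energy with zero-point energy, above the separated molecules, and beside it a 0.9 kcal/mol barrier at PBE0-D3(BJ)/def2-TZVP//B3LYP-D3(BJ)/def2-SVP in the gas phase, in electronic energy with zero-point energy, above the complex of the two partners. The minus sign means that the saddle point lies below the separated molecules, which first bind to a complex 3.4 kcal/mol below them. Where does the step end? It ends with a -68.7 kcal/mol reaction energy at PBE0-D3(BJ)/def2-TZVP//B3LYP-D3(BJ)/def2-SVP in the gas phase, in electronic energy with zero-point energy, between the separate, relaxed molecules of the two sides.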